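What has to be made in `CC(=O)OCc1cnc[c:6]([N:3]=[N+:2]=[N-:1])[n:4]1>>CC(=O)OCc1cnc[c:6]2[n:3][n:2][n:1][n:4]12`? One bond, N4-N1, between the ring nitrogen N4 and the end nitrogen N1 of the azide group, and the drawing breaks none. N4 is bonded to C6, C6 carries N3, and the chain runs on through N2 to N1, so the new bond closes a five-membered ring of C6, N3, N2, N1 and N4. C6-N3 gains double-bond character. The ester side chain stands on the other ring carbon bonded to N4.

The step drawn here, read from left to right, is an azide-tetrazole ring closure.

A sceptic asks next what a barrier for this step is worth, and which structures stand behind it. The saddle point and the minima on both sides were optimised at B3LYP-D3(BJ)/def2-SVP, and each other level here is a single point on those structures. What has to be known is this: does a change of level move the barrier at all, in which direction, and by how much? And does the reaction energy keep its sign?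

The level is B3LYP-D3(BJ)/def2-SVP in the gas phase, the energies are given in electronic energy and a barrier is counted from the reactant at its lowest located minimum, unless something else is named. Two other levels stand beside that one. Take B3LYP/6-31G(d) first, then PBE0-D3(BJ)/def2-SVP, which keeps the basis set of the geometry's own level.

In electronic energy in the gas phase, the change from B3LYP-D3(BJ)/def2-SVP to B3LYP/6-31G(d)//B3LYP-D3(BJ)/def2-SVP lowers the barrier, counted from the reactant at its lowest located minimum, by 2.4 kcal/mol (this shift includes the effect of dropping the dispersion correction). And the second of the two? In electronic energy in the gas phase, the change from B3LYP-D3(BJ)/def2-SVP to PBE0-D3(BJ)/def2-SVP//B3LYP-D3(BJ)/def2-SVP moves the barrier, counted from the reactant at its lowest located minimum, by 0.2 kcal/mol: the two values count as about the same.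

A shift is only a difference. How high does each barrier stand? The geometry's own level assigns the step a 21.4 kcal/mol barrier at B3LYP-D3(BJ)/def2-SVP in the gas phase, in electronic energy, above the reactant at its lowest located minimum. The first of the other levels brings a 19.0 kcal/mol barrier at B3LYP/6-31G(d)//B3LYP-D3(BJ)/def2-SVP in the gas phase, in electronic energy, above the reactant at its lowest located minimum. The second brings a 21.6 kcal/mol barrier at PBE0-D3(BJ)/def2-SVP//B3LYP-D3(BJ)/def2-SVP in the gas phase, in electronic energy, above the reactant at its lowest located minimum.

A barrier says nothing yet about the two ends of the step. What separates the open azide from the closed ring of `CC(=O)OCc1cncc2nnnn12`? The geometry's own level assigns a 2.8 kcal/mol reaction energy at B3LYP-D3(BJ)/def2-SVP in the gas phase, in electronic energy, between the reactant and the product, each at its lowest located minimum. The first of the other levels brings a -1.1 kcal/mol reaction energy at B3LYP/6-31G(d)//B3LYP-D3(BJ)/def2-SVP in the gas phase, in electronic energy, between the reactant and the product, each at its lowest located minimum. The second brings a -1.3 kcal/mol reaction energy at PBE0-D3(BJ)/def2-SVP//B3LYP-D3(BJ)/def2-SVP in the gas phase, in electronic energy, between the reactant and the product, each at its lowest located minimum.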